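Student: How high is the barrier for closing `C/N=C(C)/C=C/N` to the four-membered ring `CC1=C[C@@H](N)N1C`, and what does the transition state look like?

Tutor: Let me begin with what a forecaster who saw only the two structures thought on first looking at them. The forecaster pictured a ring closure of a conjugated chain in which the imine nitrogen would swing round to the carbon at the other end. It reasoned that the open chain should be the more stable end of the path. The forecaster argued that two double bonds would be traded for one double bond and a small ring. In the forecaster's view the amino group would be conjugated with the chain in the open form, and it thought that this conjugation would be lost on a saturated carbon. The forecaster concluded that the amino group should make the barrier higher. It expected the two methyl groups to add a further cost to closing. Since the ring was thought to be the less stable end, the forecaster expected a transition state that would look like the ring. It therefore guessed a late transition state, and it expected the new bond to be already short there.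

Now read the structures yourself with the labels on: `C/[N:3]=[C:4](C)/[CH:9]=[CH:5]/N>>C[N:3]1[C:4](C)=[CH:9][C@H:5]1N`. N3 carries a methyl group and is doubly bonded to C4, which carries the other methyl group. C4 is joined to C9, and C9 is doubly bonded to C5, the carbon with the amino group. C5-N3 forms, so a ring of four atoms closes: N3, C4, C9 and C5. C9-C5 drops to a single bond. C4-C9 rises to a double bond. C4-N3 drops to a single bond.

What does the saddle point look like? The calculation finds C5-N3 at 2.02 Å at the transition state, and the same contact ends as C5-N3 at 1.53 Å at the product end of the path. A word on terms: by bond order is meant the Wiberg bond order in the IAO basis, by charge the IAO charge, at B3LYP-D3(BJ)/def2-SVP. On that scale the calculation gives C5-N3 with a bond order of 0.48 at the transition state, and C5-N3 has made 49% of its change in bond order. Around the ring it gives C9-C5 with a bond order of 1.15, C4-C9 with a bond order of 1.51 and C4-N3 with a bond order of 1.35. As for the course of the path, the path has a single stage.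

Then the energy you asked about. A convention comes with it: what follows is electronic energy at ωB97M-V/def2-TZVP on geometries from B3LYP-D3(BJ)/def2-SVP in the gas phase wherever nothing else is named, with each barrier counted from the minimum at the reactant end of the path. The calculation gives a barrier of 33.2 kcal/mol in electronic energy above the minimum at the reactant end of the path at ωB97M-V/def2-TZVP//B3LYP-D3(BJ)/def2-SVP in the gas phase. For the ring against the open chain it gives a reaction energy of 16.2 kcal/mol in electronic energy between the minima at the two ends of the path at ωB97M-V/def2-TZVP//B3LYP-D3(BJ)/def2-SVP in the gas phase.

That leaves the three guesses, one at a time. On the height of the climb, the blind forecast of 42.0 kcal/mol for the barrier in electronic energy above the minimum at the reactant end of the path at ωB97M-V/def2-TZVP//B3LYP-D3(BJ)/def2-SVP in the gas phase came out 8.8 kcal/mol too high. On the place of the saddle point along the path, the blind forecast that the transition state would be late does not hold: this is a central transition state. On the new bond, the blind forecast of 2.02 Å for C5-N3 at the transition state came out exactly right, which counts as a hit.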